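The methyl member: `C/[N:1]=[N+:5](\C)[N-:4]C(=O)C(F)(F)F.C[CH:3]=[CH2:8]>>C[N:1]1[N:5](C)[N:4](C(=O)C(F)(F)F)[C@@H:3](C)[CH2:8]1`

The methoxymethyl member: `C/[N:1]=[N+:5](\C)[N-:4]C(=O)C(F)(F)F.COC[CH:3]=[CH2:8]>>COC[C@H:3]1[N:4](C(=O)C(F)(F)F)[N:5](C)[N:1](C)[CH2:8]1`

Read from left to right, both reactions drawn here are of one class: each is a 1,3-dipolar cycloaddition of an azimine to an alkene.

Same in both members: the azimine, a chain of three nitrogens, N1, N5 and N4. N1 carries a methyl group and is double-bonded to N5. N5 carries a second methyl group and the formal positive charge. N4 carries the formal negative charge and a trifluoroacetyl group. The partner in each case is a terminal alkene with its double bond between C3 and C8: C8 is the unsubstituted methylene end, C3 the carbon with one hydrogen and one substituent. The bond changes as drawn are shared by both members: N1-C8 forms and N4-C3 forms. N1-N5 drops to a single bond, and C8-C3 drops to a single bond. No drawn bond breaks outright.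

The one change is the group on C3. In the methyl member it is a methyl group, so the alkene is propene. In the methoxymethyl member it is a methoxymethyl group: a methylene carbon on C3, then an ether oxygen, then a methyl group. The alkene there is allyl methyl ether. In both members the group sits directly on an atom that gains a bond, C3 being one end of N4-C3.

Each product is a neutral, saturated five-membered ring, running N1, N5, N4, C3, C8 and back to N1. C3 is now a stereocentre carrying the varied group, and N4 keeps the trifluoroacetyl group.

Gaps of 1.0 kcal/mol or less are left uncalled; no structure is optimised anew for either level: the geometries are those of B3LYP-D3(BJ)/def2-SVP; the barriers are given in electronic energy, in the gas phase; a barrier means, for both members, the height above the separated molecules.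

The barriers at B3LYP-D3(BJ)/def2-SVP are 5.0 kcal/mol for the methyl member and 2.7 kcal/mol for the methoxymethyl member: the two lie 2.3 kcal/mol apart, and the methoxymethyl member has the lower barrier.

At ωB97M-V/def2-TZVP, the methyl member has a barrier of 12.1 kcal/mol and the methoxymethyl member one of 10.4 kcal/mol: the methoxymethyl member has the lower barrier, by 1.7 kcal/mol.

The barriers move by +7.1 kcal/mol for the methyl member and by +7.7 kcal/mol for the methoxymethyl member between B3LYP-D3(BJ)/def2-SVP and ωB97M-V/def2-TZVP; taken as the methoxymethyl member's barrier less the methyl member's, the gap is -2.3 kcal/mol at B3LYP-D3(BJ)/def2-SVP and -1.7 kcal/mol at ωB97M-V/def2-TZVP, a move of 0.6 kcal/mol.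

Taking the counted pairs of the class together, 192 pairs of 165 reactions, a single barrier moves by a median of 7.7 kcal/mol, the gap of a pair by a median of 0.8 kcal/mol, signs left aside; eight of ten gaps stay within 1.4 kcal/mol; of the 120 pairs whose gap is called at B3LYP-D3(BJ)/def2-SVP, the order at ωB97M-V/def2-TZVP is the same in 94, the reverse in none and too close to call in 26; this pair is one of those counted.

Where a further pair of the class comes in, take the gap at B3LYP-D3(BJ)/def2-SVP as the estimate of the gap at ωB97M-V/def2-TZVP, usually to within 1.4 kcal/mol; against a gap's 0.8 kcal/mol, a barrier's own median move is 7.7 kcal/mol: twice as much or more; the 1.4 kcal/mol comes from the spread of the gaps' moves and says nothing of the error of either level.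

For this pair the gap's move is 0.6 kcal/mol: within the 1.4 kcal/mol that covers eight cases of ten; the methoxymethyl member has the lower barrier at B3LYP-D3(BJ)/def2-SVP and at ωB97M-V/def2-TZVP alike: the order holds.

How often such an estimate holds was counted on some computed cases of the class; for further cases it may hold less often.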